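What exactly changes between the two sides of this step?

Start with the drawing, which shows what sits at each atom that reacts: `C[S@:4](=[O:1])[C:5]1([CH2:2]C#N)CCCCC1>>C[S:4][OH:1].N#C[CH:2]=[C:5]1CCCCC1`. The step drawn here, read from left to right, is a sulfoxide syn elimination.

The left side is one molecule, `C[S@:4](=[O:1])[C:5]1([CH2:2]C#N)CCCCC1`. Its ring is a six-membered carbon ring. The ring carbon C5 bears the sulfur atom S4 and the side-chain carbon C2. S4 carries a methyl group and the oxygen O1, drawn with a double bond to it, and S4 is drawn as a stereocentre. C2 is a methylene carbon that bears the cyano group and two hydrogens, one of them named H2.

The right side holds two molecules. One is `C[S:4][OH:1]`, methanesulfenic acid, in which O1 carries the former H2 and has a single bond to S4. The other is `N#C[CH:2]=[C:5]1CCCCC1`, a nitrile with a double bond between the ring carbon C5 and C2.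

Now compare the bonds on the two sides. H2-O1 is the new bond. H2-C2 is lost, and C5-S4 is lost as well. C2-C5 rises to a double bond. The sulfur-oxygen bond is drawn double on the left and single on the right, and the stereocentre mark at S4 is absent from the right side.

Both reaction energies are differences between the separate, relaxed molecules of the two sides, product side less reactant side; a single level serves throughout, B3LYP-D3(BJ)/def2-SVP in the gas phase, for geometries and harmonic frequencies too; throughout this class one molecule becomes two. The correction of this step is -2.4 kcal/mol: its reaction energy is 7.5 kcal/mol in electronic energy and 5.1 kcal/mol with zero-point energy. Every vibration keeps some energy even at absolute zero, its zero-point energy, and the correction is the change of that energy; where one molecule splits, some of its vibrations turn into translation and rotation of the two parts, which takes from the product side's zero-point energy. For the 8,900 computed steps of whatever class in which one molecule becomes two, the largest with 27 non-hydrogen atoms, the median of the corrections is -3.7 kcal/mol and four in five fall between -5.0 kcal/mol and -2.4 kcal/mol; for any such step of a class not counted here the rule by the count of molecules says: take 3.7 kcal/mol off its electronic reaction energy; margin 1.3 kcal/mol. For the 127 steps counted in this class alone the correction has a median of -2.9 kcal/mol and spans -3.2 kcal/mol to -2.5 kcal/mol in four cases of five; this step's own correction lies over that range. To estimate the reaction energy with zero-point energy of a further step of this class, take 2.9 kcal/mol off its electronic reaction energy and allow a margin of 0.4 kcal/mol (how far that range reaches from its median: at least four in five of the counted steps stay within that margin); what the margin covers is the correction's spread, not the error of a reaction energy. This step by the count of molecules: 3.8 kcal/mol, against 5.1 kcal/mol from the calculation, a gap of 1.3 kcal/mol, inside the count's margin of 1.3 kcal/mol. The class's rule, worked likewise: 7.5 kcal/mol less 2.9 kcal/mol gives 4.6 kcal/mol, and that lies 0.5 kcal/mol from the computed 5.1 kcal/mol, outside the class's margin of 0.4 kcal/mol; here the class's rule comes nearer.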